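Let us start at the board with what the forecaster could see, and what not. It had the two drawn structures, the list of bonds that change, and the question; it had no energy and no length from any calculation. To name the players: partner A is `CC(C)C(C)(C)O[C-:7]=[NH2+:6]`, which bears N6 and C7, and partner B is `[CH4:5]`, which bears H5 and C5. As drawn, C7 carries a formal negative charge and N6 a formal positive one, and C7 is also bonded to the oxygen of the tertiary alkoxy group. The product `[CH3:5][CH:7]([NH2:6])OC(C)(C)C(C)C` tells us what has to happen. C7-H5 forms, C7-C5 forms, and C5-H5 breaks. Three of the named atoms, C7, H5 and C5, make up the ring at the saddle point, and N6 stands outside it.

Now the reasoning from the structures alone. The forecaster reasoned that C7 is a carbene centre with a lone pair and an empty orbital. It reasoned that oxygen and nitrogen both feed into that empty orbital, so the orbital should be poorly available to accept density from methane. The forecaster thought that the methane bond to H5 is strong and unpolarized, with nothing to direct the approach. From both factors it expected a barrier well above that of a simple carbene with the same bond. On the geometry, the forecaster pictured H5 moving toward C7 in a hydride-like way. It expected the bond from C5 to H5 to be stretched a good deal at the saddle point, and it expected the new bond from C7 to H5 to be fairly short there already. The forecaster judged that the hydrogen transfer governs the saddle, so the transition state should be late.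

We turn to the calculation, and we begin with geometry. The optimised saddle point has C7-H5 measuring 1.13 Å at the transition state, to be set beside C7-H5 measuring 1.11 Å at the product end of the path. For this bond, the blind forecast of 1.30 Å for C7-H5 at the transition state is 0.17 Å longer than the calculated value. On the methane side we find C5-H5 measuring 1.76 Å, against C5-H5 measuring 1.10 Å at the reactant end of the path. The blind forecast of 1.45 Å for C5-H5 at the transition state is 0.31 Å shorter than the calculated value. The third side of the ring shows C7-C5 measuring 2.42 Å.

How does the saddle point move along its one unstable direction? The frequency analysis returns a single imaginary frequency of 1078i cm-1, and of the stretching of the three forming and breaking bonds in the imaginary mode, C5-H5 makes up 91%.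

Next we ask how far each bond has come, and for that we need a convention: by bond order is meant the Wiberg bond order in the IAO basis, by charge the IAO charge, at B3LYP-D3(BJ)/def2-SVP. In these terms C7-H5 has made 84% of its change in bond order at the transition state, and C5-H5 has made 85% of its change in bond order. For the carbon-carbon contact, C7-C5 has made 49% of its change in bond order. Over the set, the three forming and breaking bonds have made 73% of their change in bond order on average. As to where the saddle point lies on the path, the blind forecast that the transition state would be late holds: this is a late transition state.

What does it cost to reach this geometry? Before any energy goes on the board we fix the terms: the level is ωB97M-V/def2-TZVP//B3LYP-D3(BJ)/def2-SVP in the gas phase and the energies are given in electronic energy, unless something else is named; a barrier is counted from the separated molecules. Splitting the climb into its parts, the 6.0 kcal/mol of electronic energy to distort partner A, the 60.1 kcal/mol of electronic energy to distort partner B and the electronic interaction energy of -24.3 kcal/mol between them add up to the barrier of 41.8 kcal/mol in electronic energy above the separated molecules at B3LYP-D3(BJ)/def2-SVP in the gas phase. With the methods side by side, the barrier in electronic energy above the separated molecules in the gas phase, always with the saddle point and the minima on both sides as optimised at B3LYP-D3(BJ)/def2-SVP, comes to 41.8 kcal/mol at B3LYP-D3(BJ)/def2-SVP, 49.0 kcal/mol at M06-2X/def2-TZVP and 50.3 kcal/mol at ωB97M-V/def2-TZVP. Against that figure, the blind forecast of 38.0 kcal/mol for the barrier in electronic energy above the separated molecules at ωB97M-V/def2-TZVP//B3LYP-D3(BJ)/def2-SVP in the gas phase lies 12.3 kcal/mol under the calculated value.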